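`CC(C)(c1ccco1)[C:5]#[CH:4].C1CO[BH:6]O1>>CC(C)(c1ccco1)/[CH:5]=[CH:4]/[B:6]1OCCO1`

`CC(C)(C(F)(F)F)[C:5]#[CH:4].C1CO[BH:6]O1>>CC(C)(C(F)(F)F)/[CH:5]=[CH:4]/[B:6]1OCCO1`

Read from left to right, both reactions drawn here are of one class: each is a hydroboration of an alkyne by a free monomeric borane, boron and hydrogen adding to one side over four centres.

The same in the 2-furyl member and the trifluoromethyl member: the borane and the reacting core of the alkyne. The borane is a five-membered ring, with B6 between two oxygen atoms and a two-carbon bridge joining those oxygens; H6 sits on B6. The alkyne is terminal: C4 carries one hydrogen, and C5 carries a quaternary carbon with two methyl groups on it. The bond changes are identical in the two reactions: C4-B6 forms, C5-H6 forms, and B6-H6 breaks. C4-C5 is drawn triple in the alkyne and double in the product.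

The one change is the remaining substituent on the quaternary carbon. In the 2-furyl member it is a furan ring, five-membered with one oxygen, bonded through the ring carbon next to that oxygen. In the trifluoromethyl member it is a carbon bearing three fluorines. Neither group sits on a reacting atom or right next to one: the quaternary carbon is the neighbour of C5, and the group hangs on that carbon, with one atom between the group and C5.

Each product is an alkene with the boron ring on C4, and with H6 and the quaternary carbon on C5. Boron and the quaternary carbon are drawn trans across the double bond.

For either member a barrier is the height above the separated molecules; all barriers here are electronic energies in the gas phase; no lower barrier is named where the two lie within 1.0 kcal/mol; one set of geometries, from B3LYP-D3(BJ)/def2-SVP, serves both levels.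

At M06-2X/def2-TZVP, the 2-furyl member has a barrier of 31.5 kcal/mol and the trifluoromethyl member one of 34.4 kcal/mol: the two lie 2.9 kcal/mol apart, and the 2-furyl member has the lower barrier.

At ωB97M-V/def2-TZVP the calculation gives 30.6 kcal/mol for the 2-furyl member and 33.3 kcal/mol for the trifluoromethyl member; the gap is 2.7 kcal/mol, and the lower barrier is the 2-furyl member's.

Going from M06-2X/def2-TZVP to ωB97M-V/def2-TZVP, the barrier of the 2-furyl member moves by -0.9 kcal/mol, that of the trifluoromethyl member by -1.1 kcal/mol; the gap, the trifluoromethyl member's barrier less the 2-furyl member's, goes from +2.9 kcal/mol to +2.7 kcal/mol: a move of 0.2 kcal/mol.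

Over 56 counted pairs, made of 52 reactions of this class, the sizes of the moves have these medians: 0.4 kcal/mol for a barrier, 0.2 kcal/mol for a gap; for eight of ten gaps the move is 0.4 kcal/mol or less; the order that is called at M06-2X/def2-TZVP, in 35 pairs, stands at ωB97M-V/def2-TZVP in 31, is turned round in none and is too close to call in 4; the count takes in this pair too.

For a further pair of this class, what the gap is at M06-2X/def2-TZVP serves as the estimate at ωB97M-V/def2-TZVP, and eight of ten stay within 0.4 kcal/mol of that; the barriers themselves move at least twice as far: 0.4 kcal/mol in the median against 0.2 kcal/mol; none of these numbers says how accurate either level is.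

Worked on this pair: a move of 0.2 kcal/mol, within the allowance of 0.4 kcal/mol; and the order stands: the lower barrier is the 2-furyl member's at M06-2X/def2-TZVP and at ωB97M-V/def2-TZVP.

How often such an estimate holds was counted on some computed cases of the class; for further cases it may hold less often.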